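The question is which bonds change in the step `CC(=O)[CH:6]=[N+:5]=[N-:8].C1[CH:2]=[CH:7]1>>CC(=O)[C@@H:6]1[N:5]=[N:8][C@@H:7]2C[C@H:2]12` and how high its barrier is.

On the left stand two partners. In `CC(=O)[CH:6]=[N+:5]=[N-:8]` the carbon C6 carries one hydrogen and an acetyl group, so the carbonyl carbon of that group sits right next to a reacting atom. C6 is doubly bonded to N5, and N5 is doubly bonded to the end atom N8. As drawn, N5 bears the formal positive charge and N8 the formal negative charge. The chain of C6, N5 and N8 therefore has C6 and N8 at its two ends. The partner `[CH:7]1=[CH:2]C1` is a ring of three carbon atoms. C2 and C7 are joined by the double bond, each carries one hydrogen, and the third ring atom is a methylene group bonded to both.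

The drawn product `CC(=O)[C@@H:6]1[N:5]=[N:8][C@@H:7]2C[C@@H:2]21` shows where the two ends of the chain go. C6 is now bonded to C2 and N8 to C7, so two bonds form in the same step. C6-N5 drops to a single bond, and C2-C7 drops to a single bond. N5-N8 is drawn as a double bond on both sides of the arrow. The formal charges are gone from the drawn product. C6 keeps its hydrogen and its acetyl group, and now has four single bonds around it. The methylene group stays bonded to C2 and C7, and the new ring through C6, N5, N8, C7 and C2 shares the C2-C7 bond with the ring of three carbons. At the saddle point the reacting atoms form a ring of five atoms, and the acetyl carbonyl group is s-cis to the reacting C6-N5 double bond. Next comes the height of the barrier.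

Each number in a solvent rests on single points at the gas-phase geometries, in electronic energy at B3LYP-D3(BJ)/def2-SVP, and is set against the gas phase; the barrier is counted from the complex of the two partners; up to 0.5 kcal/mol counts as about the same. The calculation finds a barrier of 13.7 kcal/mol in the gas phase. For acetonitrile, the conductor-like model raises the barrier by 0.4 kcal/mol; SMD raises it by 0.3 kcal/mol: both count as about the same as in the gas phase. For toluene, the conductor-like model raises the barrier by 0.3 kcal/mol; SMD raises it by 0.4 kcal/mol: both count as about the same as in the gas phase. In the conductor-like model the barrier comes out about the same in acetonitrile and in toluene: 0.1 kcal/mol apart. Charges are IAO charges. The labelled atoms are C6, N5 and N8 of the diazo chain and C2 and C7 of the ring of three carbons; at them C6-C2 and N8-C7 form, and C6-N5 and C2-C7 drop to single bonds. Signs aside, the labelled atoms bear 0.16 e less charge at the transition state than at the reactant end of the path. In every 100 steps computed alike whose labelled atoms bear over 0.10 e less charge, signs aside, at the transition state, acetonitrile in the conductor-like model lowers the barrier in 31, raises it in 33 and leaves it about the same in 36: this step belongs to the 36 with about the same barrier; in SMD acetonitrile leaves this step's barrier about the same.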